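`CC(=O)/[CH:6]=[N+:1](/C)[O-:9].c1cncc([C:2]#[CH:4])c1`

Both reactions start from the same nitrone, `CC(=O)/[CH:6]=[N+:1](/C)[O-:9]`, with its acetyl group on C6 and its methyl group on N1. Both bring it a terminal alkyne, whose end carbon C4 carries a hydrogen and whose inner carbon is C2. The 3-pyridyl member runs `CC(=O)/[CH:6]=[N+:1](/C)[O-:9].c1cncc([C:2]#[CH:4])c1>>CC(=O)[C@H:6]1[N:1](C)[O:9][CH:4]=[C:2]1c1cccnc1`, and the dimethoxyboryl member runs `CC(=O)/[CH:6]=[N+:1](/C)[O-:9].COB(OC)[C:2]#[CH:4]>>COB(OC)[C:2]1=[CH:4][O:9][N:1](C)[C@H:6]1C(C)=O`.

The two drawings show the same bonds made in each. C6-C2 forms and O9-C4 forms, and a ring of five atoms closes through C6, N1, O9, C4 and C2. C6-N1 drops to a single bond, and C2-C4 ends as a double bond. The plus and minus charges drawn on N1 and O9 are gone from the product.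

One thing is changed, and it is the group on C2. In one member that carbon carries a pyridine ring joined through a ring carbon. In the other it carries a boron with two methoxy groups. This is no remote substituent: C2 is a reacting atom and gains a bond in the step.

That leaves me with plain questions. What does the swap do to the barrier? Does it touch only the new bond at C2, or the bond at the other end of the alkyne as well? Where does each reaction end up?

Here the level is ωB97M-V/def2-TZVP//B3LYP-D3(BJ)/def2-SVP in the gas phase, energies are told in electronic energy and a barrier is measured from the separated molecules, save where something else is named. Now to the barrier itself, where from the dimethoxyboryl member to the 3-pyridyl member the barrier in electronic energy above the separated molecules at ωB97M-V/def2-TZVP//B3LYP-D3(BJ)/def2-SVP in the gas phase goes up by 4.5 kcal/mol, from 7.9 kcal/mol to 12.4 kcal/mol.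

Next comes the transition state of each member, side by side. By bond order is meant the Wiberg bond order in the IAO basis, at B3LYP-D3(BJ)/def2-SVP. The group stands on C2, and the bond to look at straight away is C6-C2. The next bond to ask about is O9-C4, at the other end of the alkyne. How far has each of them come in the two members? Set side by side, the two members are about the same in the mean share of their change in bond order that the two forming bonds have made, the share of its change in bond order that C6-C2 has made and the share of its change in bond order that O9-C4 has made, all at the transition state.

How evenly do the two new bonds change? On that count, the synchronicity at the transition state of the dimethoxyboryl member, 0.89, is larger than that at the transition state of the 3-pyridyl member, 0.82. And where on the path do these structures stand? The transition state is early in both members.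

Then there is the finished ring, with the group still on C2. For the whole step, the reaction energy in electronic energy between the separate, relaxed molecules of the two sides at ωB97M-V/def2-TZVP//B3LYP-D3(BJ)/def2-SVP in the gas phase for the dimethoxyboryl member, -47.2 kcal/mol, is higher than that for the 3-pyridyl member, -49.9 kcal/mol.

Finally, for the barrier of the same two members, the barrier in electronic energy above the separated molecules at B3LYP-D3(BJ)/def2-SVP in the gas phase for the 3-pyridyl member, 8.0 kcal/mol, is higher than that for the dimethoxyboryl member, 3.8 kcal/mol.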